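In `[N-:9]=[N+:5]=[O:3].COC(=O)[C:2](NC(C)=O)=[CH2:6]>>COC(=O)[C@:2]1(NC(C)=O)[N:9]=[N:5][O:3][CH2:6]1`, two bonds have to be made, O3-C6 and N9-C2, and none breaks as drawn: O3-N5 drops to a single bond, and C6-C2 drops to a single bond. The first partner, `[N-:9]=[N+:5]=[O:3]`, is a chain of three atoms, N9, N5 and O3, drawn with two double bonds, a formal negative charge on N9 and a formal positive charge on N5. The second partner, `[CH2:6]=[C:2](NC(C)=O)C(=O)OC`, is an alkene whose double bond joins C2 to C6. The step drawn here, read from left to right, is a 1,3-dipolar cycloaddition of nitrous oxide to an alkene.

In the chain, O3 and N9 are the two ends, and N5 sits between them and carries no further group. In the alkene, C6 is a methylene end: it carries two hydrogens, and C2 is its only other neighbour. C2 carries no hydrogen. Two groups sit on it: a methyl ester, attached through its carbonyl carbon, and an acetylamino group, attached through its nitrogen, which also bears one hydrogen and an acetyl group. The new bonds join the chain's two ends to the two alkene carbons: O3 goes to the methylene carbon C6, and N9 goes to C2, the carbon with the two groups.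

The product, `COC(=O)[C@@:2]1(NC(C)=O)[CH2:6][O:3][N:5]=[N:9]1`, holds a ring of five atoms, which runs from C2 to N9, on to N5 and O3, then to C6 and back to C2. Within this ring, a double bond joins N9 to N5, and single bonds link every other pair of neighbours. The product carries no formal charge on any atom. C6 keeps its two hydrogens and now lies between O3 and C2. C2 has four different neighbours, namely the ester carbon, the amide nitrogen, N9 and C6, and the product is drawn with one configuration at that centre. The methyl ester and the acetylamino group stay on C2 and are drawn alike on both sides of the reaction.

How far a bond has come means the share that it has made of its change in Wiberg bond order between the path's two ends; energies are electronic, at B3LYP-D3(BJ)/def2-SVP, in the gas phase, counted from the complex of the two partners. This step's barrier is 31.4 kcal/mol and its reaction energy +6.4 kcal/mol. The saddle point in numbers: O3-C6 1.91 Å (bond order 0.45) and N9-C2 2.13 Å (bond order 0.36). The 71 steps of its class, computed alike, have a median of 42% for how far the two forming bonds have come at the saddle point, and eight of ten lie between 39% and 46%; here it is 44% on the mean: this step lies inside that span. Of these steps the half with a reaction energy of +0.9 kcal/mol or under has its saddle points at a median of 40%, the other half at 44%: in this class the bonds have come less far at the saddle points of the steps with the lower reaction energies; this step is of the half with the higher reaction energies. Three classes computed alike, in the order of their median reaction energies, each with that median and with the median of how far the bonds have come at its saddle points: a Curtius rearrangement, 165 steps: -47.7 kcal/mol, 35%; a four-electron ring opening of a 2H-oxete, 209 steps: -27.6 kcal/mol, 48%; this step's class, 71 steps: +0.9 kcal/mol, 42%. Eight of ten or more of the steps of this step's class keep within 4 points of its median; allow for as much on a next step of the class; less far the lower that next step's reaction energy. On the same geometries the more reliable ωB97M-V/def2-TZVP gives this step a reaction energy of -1.2 kcal/mol. At ωB97M-V/def2-TZVP the median reaction energy for this step's class would be about -5 kcal/mol in place of +0.9 kcal/mol, so over half of the steps counted for it are downhill, not uphill. At ωB97M-V/def2-TZVP the median reaction energy for the Curtius rearrangement would be about -56 kcal/mol in place of -47.7 kcal/mol.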